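Let us begin with what is drawn on the board. One molecule is `Clc1ccc([C:6]#[N+:2][S-:8])cc1`: the chlorophenyl ring sits on C6, C6 is joined to N2, and N2 carries the terminal sulfur S8 with its formal negative charge. The other is `CO[C:4]#[CH:1]`: the methoxy group sits on the oxygen-bearing carbon C4, and C1 carries a hydrogen. Each end of the triple bond can meet either C6 or S8, and there we have our fork.

We call one branch the substituted carbon at sulfur path: C6-C1 forms, S8-C4 forms, and the product is `CO[c:4]1[cH:1][c:6](-c2ccc(Cl)cc2)[n:2][s:8]1`. We call the other branch the substituted carbon at carbon path: C6-C4 forms, S8-C1 forms, and the product is `COc1csnc1-c1ccc(Cl)cc1`. In the first product the methoxy-bearing carbon stands next to sulfur. In the second it stands next to the carbon with the chlorophenyl ring.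

Which pairing should come more readily? The forecaster reasoned that the methoxy group would push electron density onto C1. It reasoned that the accepting orbital of the dipole would concentrate on C6. Pairing C1 with C6 should then be the best match, with C4 left to close onto S8. The forecaster argued that on the other branch the methoxy group and the chlorophenyl ring would press against one another. The forecaster expected that the substituted carbon at sulfur path would have the lower barrier. The forecaster judged that the gap between the two barriers would be clear but not large.

Unless something else is named, an energy here is an electronic energy at ωB97M-V/def2-TZVP on geometries from B3LYP-D3(BJ)/def2-SVP in the gas phase, and a barrier is counted from the separated molecules. The blind forecast that the substituted carbon at sulfur path would have the lower barrier holds: the barrier in electronic energy above the separated molecules at ωB97M-V/def2-TZVP//B3LYP-D3(BJ)/def2-SVP in the gas phase on the substituted carbon at sulfur path, 10.9 kcal/mol, is lower than that on the substituted carbon at carbon path, 12.0 kcal/mol. On the size of the gap, the blind forecast of 2.5 kcal/mol for the gap by which the substituted carbon at sulfur path would lie below the other, both barriers taken in electronic energy above the separated molecules at ωB97M-V/def2-TZVP//B3LYP-D3(BJ)/def2-SVP in the gas phase, came out 1.4 kcal/mol too large, which counts as a hit.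

Now we can sketch the two saddle points. By bond order is meant the Wiberg bond order in the IAO basis, at B3LYP-D3(BJ)/def2-SVP. We draw in the two forming bonds with lengths of 2.34 Å for C6-C1 and 2.72 Å for S8-C4 at the transition state of the substituted carbon at sulfur path. As for their progress, C6-C1 has covered 17% of the way to its product bond order, and S8-C4 has covered 18% of the way to its product bond order. S8-C4 and C6-C1 are about equally far along at the transition state of the substituted carbon at sulfur path.

We turn to the rival pairing and draw its forming bonds with lengths of 2.31 Å for C6-C4 and 2.75 Å for S8-C1 at the transition state of the substituted carbon at carbon path. Here C6-C4 has covered 19% of the way to its product bond order, and S8-C1 has covered 19% of the way to its product bond order. At the transition state of the substituted carbon at carbon path, S8-C1 and C6-C4 are about equally far along. Looking at the two sketches side by side, the transition state is early in both paths.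

Now we set the two barriers next to each other on the board: the barrier in electronic energy above the separated molecules at ωB97M-V/def2-TZVP//B3LYP-D3(BJ)/def2-SVP in the gas phase of the substituted carbon at carbon path lies 1.1 kcal/mol above that of the substituted carbon at sulfur path. With that gap written down, the substituted carbon at sulfur path is favoured over the substituted carbon at carbon path, of the paths computed.

What about the other end of each path, the two products? The reaction energy in electronic energy between the separate, relaxed molecules of the two sides at ωB97M-V/def2-TZVP//B3LYP-D3(BJ)/def2-SVP in the gas phase on the substituted carbon at sulfur path, -94.2 kcal/mol, and that on the substituted carbon at carbon path, -93.2 kcal/mol, are about the same.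

What do the two barriers look like at the level of the geometries? The barrier in electronic energy above the separated molecules at B3LYP-D3(BJ)/def2-SVP in the gas phase on the substituted carbon at sulfur path, 7.8 kcal/mol, and that on the substituted carbon at carbon path, 7.9 kcal/mol, are about the same.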